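`CC(C)(C)/[CH:8]=[CH:3]/C(=[OH+])[C:2](Cl)=[CH2:6]`

Take the bonds that have to be made and broken, C6-C8 on the one hand, C6-C2 and C3-C8 on the other, and read them off the reaction as drawn: `CC(C)(C)/[CH:8]=[CH:3]/C(=[OH+])[C:2](Cl)=[CH2:6]>>CC(C)(C)[C@H:8]1[CH2:6][C+:2](Cl)C(O)=[CH:3]1`. The step drawn here, read from left to right, is a Nazarov cyclisation.

What do you have on the left? A cation: a ketone protonated at its oxygen, and the formal positive charge stands on that oxygen. The carbon bonded to this oxygen carries two alkene arms. Follow each arm out to its end. On one side you meet C2, which bears a chlorine atom and is double-bonded to C6, a methylene end with two hydrogens. On the other side you meet C3, which bears one hydrogen and is double-bonded to C8. And what sits on C8? One hydrogen and a tert-butyl group.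

Which atoms have to join? The two arm ends, C6 and C8. The C6-C8 bond forms, and it is the one new connection in this step. What about the bonds that are broken? C6-C2 drops to a single bond, and C3-C8 drops to a single bond. Each of these two pairs of atoms stays connected, so no atom leaves the molecule.

And what is new on the right? A five-membered ring of carbon atoms, closed by C6-C8, with the tert-butyl group on C8, now a stereocentre as drawn. The formal positive charge stands on C2, beside its chlorine atom, and the oxygen is a hydroxyl group on a carbon that is double-bonded to C3.

The geometries come from B3LYP-D3(BJ)/def2-SVP; the barriers, electronic energies in the gas phase, count from the reactant at its lowest located minimum. The barrier of this step: 17.0 kcal/mol at B3LYP-D3(BJ)/def2-SVP; 17.1 kcal/mol at B3LYP-D3(BJ)/def2-TZVP; the move, +0.1 kcal/mol. Eight of ten of the 130 steps of its class computed alike show a move between -1.5 kcal/mol and +0.2 kcal/mol, with a median of -0.4 kcal/mol: this step lies inside that span. The class's median move, -0.4 kcal/mol, is small: what counts on a next step of this class computed alike is the allowance: the barrier at B3LYP-D3(BJ)/def2-SVP with the median added came within 1.1 kcal/mol of the barrier at B3LYP-D3(BJ)/def2-TZVP in eight of ten or more of these steps. For this step the sum is 16.6 kcal/mol and the barrier at B3LYP-D3(BJ)/def2-TZVP 17.1 kcal/mol: 0.5 kcal/mol apart, within the allowance; taken as it is, the barrier at B3LYP-D3(BJ)/def2-SVP misses that at B3LYP-D3(BJ)/def2-TZVP by 0.1 kcal/mol; this step is itself among the 130 steps counted.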